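In `[N-:4]=[N+:7]=[O:2].COC(=O)[C:3](NC(C)=O)=[CH2:1]>>COC(=O)[C@:3]1(NC(C)=O)[N:4]=[N:7][O:2][CH2:1]1` two bonds have to be made: O2-C1 forms between the oxygen end of one partner and the methylene end of the other, and N4-C3 forms between the nitrogen end and the substituted alkene carbon. Nothing breaks outright, and no atom is lost. C1-C3 drops to a single bond, and O2-N7 drops to a single bond. The first partner is nitrous oxide, a chain of three atoms, N4, N7 and O2, joined by two double bonds as drawn, with a formal negative charge on N4 and a formal positive charge on N7. The second partner is a small alkene: C1 is a bare methylene end, and C3 bears two groups, a methyl ester attached through its carbonyl carbon and an acetamido group attached through its nitrogen. The product has one new ring of five atoms, C3, N4, N7, O2 and C1, with no formal charge on any of them. C1 now bears O2 and two hydrogens, and C3 bears N4 next to the ester and acetamido groups.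

A card (a summary in numbers, counted over reactions of one class) of this reaction's class rests on 33 reactions that we have computed ourselves; each is, as drawn, a 1,3-dipolar cycloaddition of nitrous oxide to an alkene; without exception they pair nitrous oxide with N-allylmaleimide, or a monosubstituted or 1,1-disubstituted alkene; where a reaction has more than one path, the card counts the one that bonds the substituted carbon of the alkene to the nitrogen end of the dipole. All energies here are electronic, at ωB97M-V/def2-TZVP//B3LYP-D3(BJ)/def2-SVP in the gas phase, and a barrier is measured from the separated molecules. Eight of ten barriers of the card lie between 27.2 kcal/mol and 31.8 kcal/mol; the median is 28.8 kcal/mol. The card checks itself: one member is left out and estimated by the median of the rest, and so each in turn; the mean miss is 1.6 kcal/mol, and for 73% of the members the estimate comes within two kcal/mol. For this reaction the estimate, the median of the other members, is 28.8 kcal/mol. The calculation on this reaction itself puts the barrier at 30.8 kcal/mol. The range of eight in ten of the card's barriers has this one inside it. The estimate came out 2.0 kcal/mol too low, a miss about as large as the card's mean error of 1.6 kcal/mol. At the saddle point, O2-C1 spans 1.97 Å to 2.07 Å over the card's middle eight tenths, is estimated at 2.02 Å and calculated at 1.91 Å; N4-C3 spans 2.02 Å to 2.07 Å over the card's middle eight tenths, is estimated at 2.05 Å and calculated at 2.13 Å.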